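Groups at the reacting atoms, read off `CC(C)(C)/[CH:7]=[CH:8]/[CH+][C:1](C)=[CH2:6]>>CC(C)(C)[C@H:7]1[CH2:6][C+:1](C)C=[CH:8]1`: C7 carries a tert-butyl group and one hydrogen, C1 carries a methyl group, and C6 is a bare methylene end with two hydrogens. The step drawn here, read from left to right, is a 4 pi electrocyclic ring closure of a pentadienyl cation.

The reactant `[CH2:6]=[C:1](C)[CH+]/[CH:8]=[CH:7]/C(C)(C)C` is an open chain of five carbons, and it's worth keeping the order straight: C6, C1, an unlabelled carbon, C8, C7. The unlabelled carbon stands in the middle of the chain, bears one hydrogen and carries the formal positive charge as drawn. On one side of it is the C6-C1 double bond, and on the other the C8-C7 double bond, drawn E. C8 bears one hydrogen and no other group. So the tert-butyl group is attached at one end of the chain, while the methyl group is one atom in from the other end.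

Closing the chain joins those two ends: the new bond C6-C7 forms, and it is the only bond that forms here. C6-C1 drops to a single bond, and C8-C7 drops to a single bond. Nothing breaks outright.

The product `C[C+:1]1C=[CH:8][C@@H:7](C(C)(C)C)[CH2:6]1` holds a five-membered all-carbon ring. In it, C6 is a ring methylene bonded to both C1 and C7, and C7 is a stereocentre as drawn, still with its tert-butyl group and hydrogen. C1 now carries the formal positive charge beside its methyl group, and C8 has a double bond to the unlabelled carbon.

Both barriers are electronic energies in the gas phase, counted from the reactant at its lowest located minimum, on geometries from B3LYP-D3(BJ)/def2-SVP. 14.2 kcal/mol at B3LYP/def2-SVP, 11.5 kcal/mol at B3LYP-D3(BJ)/def2-SVP: this step's barrier moves by -2.7 kcal/mol between the two. The 87 steps of its class computed alike show -1.2 kcal/mol in the median for that change, eight of ten between -2.3 kcal/mol and -0.2 kcal/mol: this step lies under the lower end of that span. The barrier at B3LYP/def2-SVP with the class's median added came within 1.1 kcal/mol of the barrier at B3LYP-D3(BJ)/def2-SVP in eight of ten or more of these steps: allow for as much on a next step of the class. For this step the sum is 13.0 kcal/mol and the barrier at B3LYP-D3(BJ)/def2-SVP 11.5 kcal/mol: 1.5 kcal/mol apart, outside the allowance; taken as it is, the barrier at B3LYP/def2-SVP misses that at B3LYP-D3(BJ)/def2-SVP by 2.7 kcal/mol; this step is itself among the 87 steps counted.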